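Reading this as a synthetic chemist, I start with what the forecaster had in hand. It could see the two drawn structures, the bonds that change, the level and the medium, and it could see no number from the calculation. The reaction as drawn is `C[N+:9](=[CH2:7])[CH2-:4].CCC[C:2](C)=[CH2:5]>>CCC[C@@:2]1(C)[CH2:4][N:9](C)[CH2:7][CH2:5]1`.

As drawn, from left to right, this step is a 1,3-dipolar cycloaddition of an azomethine ylide to an alkene.

Partner A is `[CH2:7]=[N+:9]([CH2-:4])C`, which bears C4, C7 and N9, and partner B is `[CH2:5]=[C:2](C)CCC`, which bears C2 and C5. Take the drawing atom by atom. In partner A, N9 carries a methyl group and a formal plus charge. It is double-bonded to the methylene carbon C7 and single-bonded to C4, which carries the formal minus charge. In partner B, C2 carries a methyl group and a propyl chain and is double-bonded to the bare methylene carbon C5. Two bonds form, C7-C5 and C4-C2. A five-membered ring closes, made up of N9, C7, C5, C2 and C4. C7-N9 drops to a single bond. C5-C2 drops to a single bond as well. In the drawn product, N9 keeps its methyl group and has no formal charge, while C2 is bonded to four carbons. The path studied here is the endo one, with methyl as the reference group on the alkene.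

The forecaster reasoned that the ylide carried only a methyl group on nitrogen and no withdrawing group on either end. It reasoned that such a dipole would be high-lying and very nucleophilic. The forecaster expected the dipole to donate into the alkene, which it thought would keep the electronic barrier down. It also expected a cost in free energy on going from the complex to the tightly organised geometry that forms the ring. From these two parts the forecaster judged the height of the barrier above the complex.

The forecaster then turned to the unsymmetrical alkene. It reasoned that the bond to C2 would be the harder one to make, since C2 was to become a quaternary centre. It expected that bond to trail, with C7-C5 clearly the shorter of the two at the transition state. The forecaster reasoned that a strongly exergonic step and a reactive dipole would commit before bond formation had gone far. It expected the transition state to be early.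

Energies first. Unless something else is named, an energy here is a free energy (harmonic, 1 M) at ωB97M-V/def2-TZVP on geometries from B3LYP-D3(BJ)/def2-SVP in the gas phase and a barrier is counted from the complex of the two partners. For this ring closure the calculation gives a 9.8 kcal/mol barrier above the complex of the two partners, in free energy (harmonic, 1 M) at ωB97M-V/def2-TZVP//B3LYP-D3(BJ)/def2-SVP in the gas phase. The blind forecast of 17.0 kcal/mol for the barrier in free energy (harmonic, 1 M) above the complex of the two partners at ωB97M-V/def2-TZVP//B3LYP-D3(BJ)/def2-SVP in the gas phase lies 7.2 kcal/mol over the calculated value. The finished ring comes with a reaction energy of -54.7 kcal/mol between the minima at the two ends of the path, in free energy (harmonic, 1 M) at ωB97M-V/def2-TZVP//B3LYP-D3(BJ)/def2-SVP in the gas phase.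

Now the geometry of the saddle point. The optimised structure has a C7-C5 distance of 2.49 Å at the transition state. The forecast of 2.15 Å for C7-C5 is 0.34 Å shorter than the calculated value. On the other forming bond, the computed structure has a C4-C2 distance of 2.49 Å. The forecast of 2.45 Å for C4-C2 is 0.04 Å shorter than the calculated value and counts as a hit. The forecast that C7-C5 would be clearly the shorter of the two does not hold: the two distances are the same. In the ring product, the same two pairs of atoms stand at a C7-C5 distance of 1.54 Å at the product end of the path and a C4-C2 distance of 1.57 Å.

Next come the orbitals and the charges of the two partners. By bond order is meant the Wiberg bond order in the IAO basis, by charge the IAO charge, at B3LYP-D3(BJ)/def2-SVP. Partner A starts with the HOMO of partner A at -4.2 eV at B3LYP-D3(BJ)/def2-SVP and the LUMO of partner A at 0.0 eV at B3LYP-D3(BJ)/def2-SVP. Partner B has the HOMO of partner B at -6.7 eV at B3LYP-D3(BJ)/def2-SVP and the LUMO of partner B at 0.5 eV at B3LYP-D3(BJ)/def2-SVP. The gap from the HOMO of partner B to the LUMO of partner A at B3LYP-D3(BJ)/def2-SVP, 6.7 eV, is larger than the gap from the HOMO of partner A to the LUMO of partner B at B3LYP-D3(BJ)/def2-SVP, 4.7 eV. As for the charge that crosses between the two, partner A has given up 0.12 e of charge at the transition state, and partner B has taken up 0.12 e of charge at the transition state. Atom by atom, one end of the dipole has -0.37 e on C7 at the reactant end of the path and -0.30 e on C7 at the transition state. Its other end has -0.38 e on C4 at the reactant end of the path and -0.31 e on C4 at the transition state. On the alkene, the methylene carbon has -0.32 e on C5 at the reactant end of the path and -0.33 e on C5 at the transition state. Its neighbour has 0.04 e on C2 at the reactant end of the path and 0.00 e on C2 at the transition state.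

What remains is how much bonding the saddle point holds. The two new contacts show a C7-C5 bond order of 0.26 and a C4-C2 bond order of 0.24. Among the bonds already present, the same structure has a C7-N9 bond order of 1.34, a C5-C2 bond order of 1.65 and an N9-C4 bond order of 1.33. Along the path the bonds change in one stage, and along the path C7-C5 and C4-C2 change together. The calculation adds a synchronicity of 0.98 at the transition state. C7-C5 stands at 24% of its change in bond order at the transition state, and C4-C2 stands at 23% of its change in bond order. The two forming bonds have made 24% of their change in bond order on average. The blind forecast that the transition state would be early holds: the transition state is early.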